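`[CH:7]#[N+:9][S-:6].C[C:2](C)=[CH:3]CC#N>>C[C:2]1(C)[S:6][N:9]=[CH:7][C@H:3]1CC#N`

`FC(F)(F)[C:7]#[N+:9][S-:6].C[C:2](C)=[CH:3]CC#N>>C[C:2]1(C)[S:6][N:9]=[C:7](C(F)(F)F)[C@@H:3]1CC#N`

As drawn, from left to right, either reaction is a 1,3-dipolar cycloaddition of a nitrile sulfide to an alkene.

Same in both members: the alkene partner, with C2 and C3 joined by a double bond, two methyl groups on C2, and on C3 one hydrogen and a cyanomethyl chain. The cyano group at the end of that chain stays out of the bond changes as drawn. Same too is the three-atom core of the other partner, the nitrile sulfide: C7 triple-bonded to N9, N9 bonded to S6, a formal plus on N9, a formal minus on S6. Bond changes, once for both: C7-C3 forms and S6-C2 forms, closing a ring across the two alkene carbons. Nothing breaks outright. C3-C2 drops to a single bond and C7-N9 drops to a double bond. Now the one difference. The hydrogen member has a hydrogen on C7; the trifluoromethyl member has a trifluoromethyl group there. The changed group sits directly on a reacting atom: C7, the atom that gains the new bond to C3. Each product is a neutral five-membered ring running S6, N9, C7, C3, C2. C2 keeps its two methyl groups, C3 keeps the cyanomethyl chain, and C7 keeps the group its member brought.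

At 1.0 kcal/mol or less a gap counts as too close to call; both levels use one set of geometries, optimised at B3LYP-D3(BJ)/def2-SVP; for either member a barrier is the height above the separated molecules; all barriers here are electronic energies in the gas phase.

The barriers at M06-2X/def2-TZVP are 10.6 kcal/mol for the hydrogen member and 8.1 kcal/mol for the trifluoromethyl member, a gap of 2.5 kcal/mol with the trifluoromethyl member as the lower.

At ωB97M-V/def2-TZVP one finds a barrier of 9.8 kcal/mol for the hydrogen member and of 7.0 kcal/mol for the trifluoromethyl member; the trifluoromethyl member's is the lower by 2.8 kcal/mol.

The change from M06-2X/def2-TZVP to ωB97M-V/def2-TZVP moves the hydrogen member's barrier by -0.8 kcal/mol and the trifluoromethyl member's by -1.1 kcal/mol; taken as the trifluoromethyl member's barrier less the hydrogen member's, the gap is -2.5 kcal/mol at M06-2X/def2-TZVP and -2.8 kcal/mol at ωB97M-V/def2-TZVP, a move of 0.3 kcal/mol.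

Over 1,039 counted pairs, made of 586 reactions of this class, barriers move by 1.3 kcal/mol in the median, gaps by 0.3 kcal/mol, each taken without its sign; in eight of ten pairs the gap moves by 0.5 kcal/mol at most; counted over the 696 pairs whose gap is called at M06-2X/def2-TZVP: the same order at ωB97M-V/def2-TZVP in 641, the other order in none, too close to call in 55; this pair is one of those counted.

Turning to a further pair of the class, what the gap is at M06-2X/def2-TZVP serves as the estimate at ωB97M-V/def2-TZVP, and eight of ten stay within 0.5 kcal/mol of that; the barriers themselves move at least twice as far: 1.3 kcal/mol in the median against 0.3 kcal/mol; these numbers are on the change of level alone, not on how true either level is.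

The gap of this pair moves by 0.3 kcal/mol, which lies within the 0.5 kcal/mol that covers eight cases of ten; the order of the two holds, with the trifluoromethyl member the lower at M06-2X/def2-TZVP as at ωB97M-V/def2-TZVP.

How often such an estimate holds was counted on some computed cases of the class; for further cases it may hold less often.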